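I begin with what is drawn. The hydroxy member is `O=[C:2]=[N:7][CH2:9]O`, and its product is `O=[CH:2]/[N:7]=[CH:9]\O`. The hydrogen member is `O=[C:2]=[N:7][CH3:9]`, and its product is `O=[CH:2][N:7]=[CH2:9]`. In both reactants C9 is bonded to N7, and N7 is bonded to C2 of the isocyanate group. H9 sits on C9 in the reactant and on C2 in the product. C9-H9 breaks. C2-H9 forms. The reacting atoms C2, N7, C9 and H9 form a ring of four atoms at the transition state.

What is changed? One group on C9: a hydroxy group in one member, a hydrogen in the other. C9 is itself an atom that gives up a bond, so the change sits directly on a reacting atom.

I note what one would expect from the structures alone. The forecaster reasoned that H9 would carry hydride-like character toward C2 and that C9 would be left short of electrons at the transition state. It reasoned that a lone pair of the hydroxy oxygen could feed into C9 there and that the same donation should also steady the product. The forecaster thought the reactant would feel the group less. It expected some damping of the effect, since the oxygen would pull electrons through the single bonds and the lone pair might not line up well. The forecaster concluded that the hydroxy member would have the lower barrier, with a clear gap between the two.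

Now I need energies, and I fix the convention: barriers are counted from the reactant as the data set optimised it on its own; unless something else is named they are given in electronic energy, in the gas phase, at B3LYP-D3/TZVP. The energies are the RGD1 data set's own, at B3LYP-D3/TZVP; the set assigned each saddle point to its reaction with a trained classifier and reports no path followed from any of them at a DFT level; bond orders and charges are ours, at B3LYP-D3(BJ)/def2-SVP on the data set's geometries.

On which member sits where: the blind forecast that the hydroxy member would have the lower barrier holds: the barrier in electronic energy at B3LYP-D3/TZVP in the gas phase (above the reactant as the data set optimised it on its own) for the hydrogen member, 90.7 kcal/mol, is higher than that for the hydroxy member, 67.1 kcal/mol. I put the difference down plainly: the barrier in electronic energy at B3LYP-D3/TZVP in the gas phase (above the reactant as the data set optimised it on its own) of the hydroxy member lies 23.6 kcal/mol below that of the hydrogen member. As for its size, the blind forecast of 6.0 kcal/mol for the gap by which the hydroxy member would lie below the other, both barriers taken in electronic energy at B3LYP-D3/TZVP in the gas phase (above the reactant as the data set optimised it on its own), came out 17.6 kcal/mol too small.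

Next I look at each saddle point. The group stands on C9. The bond I ask about is C9-H9, set beside C2-H9. For the hydroxy member, C9-H9 at the transition state of the hydroxy member, 1.59 Å, is longer than C2-H9, 1.37 Å. For the hydrogen member, C9-H9 at the transition state of the hydrogen member, 1.62 Å, is longer than C2-H9, 1.35 Å. Before I speak of shares of change: bond orders are Wiberg bond orders in the IAO basis, at B3LYP-D3(BJ)/def2-SVP on the data set's geometries. Setting the two saddle points side by side, the two members are about the same in the C2-H9 distance, the C9-H9 distance, the mean share of their change in bond order that the two forming and breaking bonds have made and the synchronicity, all at the transition state. On position, the transition state is central in both members.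

What remains is the product side. There the calculation finds that the reaction energy in electronic energy at B3LYP-D3/TZVP in the gas phase (between the molecules of the two sides, each as the data set optimised it on its own) for the hydroxy member, 7.8 kcal/mol, is lower than that for the hydrogen member, 21.7 kcal/mol.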